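`CC(=O)O[C:11](/[CH:8]=[CH:4]\[CH:6]=[CH2:5])=[CH:2]/[CH:1]=[CH2:3]`

The reacting atoms C5 and C3 are the two methylene ends of an unbranched chain of eight carbons, and each end carries two hydrogens. Their neighbours, C6 and C1, each bear one hydrogen. The one substituent on the chain is an acetate ester group, bound through its oxygen to the interior carbon C11. Three carbons, C6, C4 and C8, separate C5 from C11, and two carbons, C1 and C2, separate C3 from it. The step is drawn as `CC(=O)O[C:11](/[CH:8]=[CH:4]\[CH:6]=[CH2:5])=[CH:2]/[CH:1]=[CH2:3]>>CC(=O)O[C:11]1=[CH:8]/[CH:4]=[CH:6]\[CH2:5][CH2:3]/[CH:1]=[CH:2]\1`. The product `CC(=O)O[C:11]1=[CH:8]/[CH:4]=[CH:6]\[CH2:5][CH2:3]/[CH:1]=[CH:2]\1` is a ring of eight carbons that keeps the ester group. The drawing has one new bond, C5-C3, which forms between the two chain ends. C5-C6, C4-C8, C11-C2 and C1-C3 each drop to a single bond, while C6-C4, C8-C11 and C2-C1 each rise to a double bond. The step drawn here, read from left to right, is an 8 pi electrocyclic ring closure of an octatetraene. The barrier is counted from the lowest conformer of the tetraene; the reactant end of the computed path is a coiled form of the chain that lies above that conformer, so a height counted from that end is smaller and is not the barrier of the reaction. How high is the barrier of this step? How far does that height move when the structures stay fixed and the method of the energy changes? Does a continuum solvent move it? And what energy separates the two ends of the path?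

The setting, unless another is named: electronic energy, ωB97M-V/def2-TZVP//B3LYP-D3(BJ)/def2-SVP, the gas phase, with a barrier measured from the reactant at its lowest located minimum. For this step the calculation finds a 15.5 kcal/mol barrier in electronic energy above the reactant at its lowest located minimum at ωB97M-V/def2-TZVP//B3LYP-D3(BJ)/def2-SVP in the gas phase. Other methods can be applied to the same structures: on the geometries optimised at B3LYP-D3(BJ)/def2-SVP, the saddle point's and those of the minima on both sides, the barrier in electronic energy above the reactant at its lowest located minimum in the gas phase comes to 12.3 kcal/mol at B3LYP-D3(BJ)/def2-SVP, 11.5 kcal/mol at B3LYP-D3(BJ)/6-31G(d), 14.4 kcal/mol at M06-2X/6-311+G(d,p), 15.0 kcal/mol at M06-2X/def2-TZVP and 15.5 kcal/mol at ωB97M-V/def2-TZVP. Each value can then be set beside the one from the method that produced the geometries. The first comparison keeps the functional and changes the basis set: set against B3LYP-D3(BJ)/def2-SVP, B3LYP-D3(BJ)/6-31G(d)//B3LYP-D3(BJ)/def2-SVP moves the barrier, counted from the reactant at its lowest located minimum, by 0.8 kcal/mol: the two values count as about the same; both barriers are in electronic energy in the gas phase. The next comparison changes the functional: set against B3LYP-D3(BJ)/def2-SVP, M06-2X/6-311+G(d,p)//B3LYP-D3(BJ)/def2-SVP raises the barrier, counted from the reactant at its lowest located minimum, by 2.1 kcal/mol; both barriers are in electronic energy in the gas phase. With that same functional and another basis set, set against B3LYP-D3(BJ)/def2-SVP, M06-2X/def2-TZVP//B3LYP-D3(BJ)/def2-SVP raises the barrier, counted from the reactant at its lowest located minimum, by 2.7 kcal/mol; both barriers are in electronic energy in the gas phase.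

Continuum solvent comes last, with two models for each of two solvents. For the first solvent, going from the gas phase to a conductor-like polarizable continuum model of toluene at B3LYP-D3(BJ)/def2-SVP, in electronic energy, moves the barrier, counted from the reactant at its lowest located minimum, by 0.3 kcal/mol: the two values count as about the same. Its second model gives a parallel result: going from the gas phase to the SMD (solvation model based on density) continuum model of toluene at B3LYP-D3(BJ)/def2-SVP, in electronic energy, moves the barrier, counted from the reactant at its lowest located minimum, by 0.3 kcal/mol: the two values count as about the same. The other solvent supplies the remaining pair. With its first model, going from the gas phase to a conductor-like polarizable continuum model of acetonitrile at B3LYP-D3(BJ)/def2-SVP, in electronic energy, moves the barrier, counted from the reactant at its lowest located minimum, by 0.4 kcal/mol: the two values count as about the same. With its second model, going from the gas phase to the SMD (solvation model based on density) continuum model of acetonitrile at B3LYP-D3(BJ)/def2-SVP, in electronic energy, moves the barrier, counted from the reactant at its lowest located minimum, by 0.0 kcal/mol: the two values count as about the same.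

What remains is where the step leads, the ring at the far end of the path. The step has a reaction energy of -24.0 kcal/mol in electronic energy between the minima at the two ends of the path at B3LYP-D3(BJ)/def2-SVP in the gas phase. The path has a reaction energy of -26.3 kcal/mol in electronic energy between the minima at the two ends of the path at ωB97M-V/def2-TZVP//B3LYP-D3(BJ)/def2-SVP in the gas phase.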